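`C[C:6]#[N+:1][O-:4].COC[C:5]#[CH:3]>>COC[c:5]1[c:6](C)[n:1][o:4][cH:3]1`

`CC(C)[C:6]#[N+:1][O-:4].COC[C:5]#[CH:3]>>COC[c:5]1[c:6](C(C)C)[n:1][o:4][cH:3]1`

Each of the two reactions drawn here, read from left to right, is a 1,3-dipolar cycloaddition of a nitrile oxide to an alkyne.

The methyl member and the isopropyl member share the alkyne `[CH:3]#[C:5]COC`, whose terminal carbon C3 carries a hydrogen and whose internal carbon C5 carries a methoxymethyl group. They also share the reacting chain of the nitrile oxide: C6 is triply bonded to the positively charged N1, and N1 is singly bonded to the negatively charged O4. In both members two new bonds form, C6-C5 and O4-C3, joining the two ends of that chain to the two alkyne carbons. No bond is drawn as breaking; C6-N1 and C5-C3, each drawn triple in the reactants, stand in the product as ring bonds. The one group that is changed is the substituent on C6: a methyl group in the methyl member, an isopropyl group in the isopropyl member. This group sits directly on a reacting atom, the carbon at which the new bond C6-C5 forms. Each product is an isoxazole, a five-membered ring running through C5, C6, N1, O4 and C3: `COCc1conc1C` from the methyl member and `COCc1conc1C(C)C` from the isopropyl member.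

Each structure is optimised at B3LYP-D3(BJ)/def2-SVP, and the harmonic frequencies are computed on it at the same level; the numbers compared are barriers at B3LYP-D3(BJ)/def2-SVP in the gas phase; a barrier means, for both members, the height above the separated molecules; two barriers that lie 1.0 kcal/mol or less apart count as too close to call; for the free energies every molecule counts as an ideal gas at 1 atm and 298.15 K; the free energy, unlike the electronic energy, counts that two separate molecules give up free motion to reach one saddle point.

In electronic energy the calculation gives 9.0 kcal/mol for the methyl member and 7.9 kcal/mol for the isopropyl member; the gap is 1.1 kcal/mol, and the lower barrier is the isopropyl member's.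

For the methyl member the barrier in free energy is 21.4 kcal/mol, for the isopropyl member it is 21.5 kcal/mol; with 0.1 kcal/mol between the two, the barriers are too close to call.

Going from electronic energy to free energy, the barrier of the methyl member moves by +12.4 kcal/mol, that of the isopropyl member by +13.6 kcal/mol; taken as the isopropyl member's barrier less the methyl member's, the gap is -1.1 kcal/mol in electronic energy and +0.1 kcal/mol in free energy, a move of 1.2 kcal/mol.

Among 182 counted pairs that 139 reactions of the class form, a barrier's move has a median size of 12.2 kcal/mol, a gap's move one of 0.6 kcal/mol, and eight of ten gaps move by no more than 1.2 kcal/mol; the order that is called in electronic energy, in 99 pairs, stands in free energy in 81, is turned round in 1 and is too close to call in 17; this pair is one of those counted.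

Should a further pair of this class come up, carry the gap over from electronic energy to free energy unchanged and allow 1.2 kcal/mol, which covers eight cases of ten; against a gap's 0.6 kcal/mol, a barrier's own median move is 12.2 kcal/mol: twice as much or more; these numbers are on the change of the kind of energy alone, not on how true the harmonic treatment is.

Here the gap moves by 1.2 kcal/mol, which is within the allowance of 1.2 kcal/mol; the pair's order, called in electronic energy, comes too close to call in free energy.

How often such an estimate holds was counted on some computed cases of the class; for further cases it may hold less often.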